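`CO[C@H:4]1[CH2:1][C:7](C(F)(F)F)=[N:6]1>>CO/[CH:4]=[N:6]/[C:7](C(F)(F)F)=[CH2:1]`

`COC(=O)c1ccc([C@@H:4]2[CH2:1][C:7](C(F)(F)F)=[N:6]2)cc1>>COC(=O)c1ccc(/[CH:4]=[N:6]/[C:7](C(F)(F)F)=[CH2:1])cc1`

The two reactions drawn here belong to one class: read from left to right, each is a four-electron ring opening of a 1-azetine.

The single change between the two structures is the group on C4: the methoxy member carries a methoxy group there, bonded through its oxygen, and the 4-(methoxycarbonyl)phenyl member carries a benzene ring, bonded through one ring carbon, with a methyl ester group para to C4. The rest of the two reactants is identical. Each reactant holds a four-membered ring of three carbons and one nitrogen, with one double bond in the ring. Around that ring, C4 is bonded to C1 and N6, and C7 is bonded to C1 and N6. C1 is a methylene carbon, C4 bears one hydrogen beside the varied group and is a stereocentre, and C7 bears a trifluoromethyl group and is joined to N6 by the ring double bond. In both reactions C1-C4 breaks and the ring opens there. C1-C7 rises to a double bond, N6-C4 rises to a double bond, and C7-N6 drops to a single bond. The varied group stands directly on C4, an atom of the bond that breaks. Each product is an open-chain azadiene with the sequence C4, N6, C7, C1: the varied group and one hydrogen stay on C4, the trifluoromethyl group stays on C7, and C1 is a methylene end.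

The barriers are given in electronic energy, in the gas phase; each structure is the one optimised at B3LYP-D3(BJ)/def2-SVP, whatever the level of its energy; the two barriers have the same kind of zero: the reactant at its lowest located minimum; two barriers that lie 1.0 kcal/mol or less apart count as too close to call.

At B3LYP-D3(BJ)/def2-SVP the barrier is 21.5 kcal/mol for the methoxy member and 26.2 kcal/mol for the 4-(methoxycarbonyl)phenyl member, a gap of 4.7 kcal/mol with the methoxy member as the lower.

At B3LYP-D3(BJ)/def2-TZVP, the methoxy member has a barrier of 21.2 kcal/mol and the 4-(methoxycarbonyl)phenyl member one of 25.2 kcal/mol; the gap is 4.0 kcal/mol, and the lower barrier is the methoxy member's.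

The methoxy member's barrier moves by -0.3 kcal/mol from B3LYP-D3(BJ)/def2-SVP to B3LYP-D3(BJ)/def2-TZVP, the 4-(methoxycarbonyl)phenyl member's by -1.0 kcal/mol; taken as the 4-(methoxycarbonyl)phenyl member's barrier less the methoxy member's, the gap is +4.7 kcal/mol at B3LYP-D3(BJ)/def2-SVP and +4.0 kcal/mol at B3LYP-D3(BJ)/def2-TZVP, a move of 0.7 kcal/mol.

For the 399 pairs counted in this class, which 336 reactions make up, a gap moves by 0.3 kcal/mol in the median where a barrier moves by 1.3 kcal/mol (sizes alone), and by 1.0 kcal/mol or less in eight pairs of ten; where the gap is called at B3LYP-D3(BJ)/def2-SVP, in 266 pairs, the order holds at B3LYP-D3(BJ)/def2-TZVP in 243, turns in none and is too close to call in 23; the count takes in this pair too.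

Where a further pair of the class comes in, the estimate of the gap at B3LYP-D3(BJ)/def2-TZVP is the gap at B3LYP-D3(BJ)/def2-SVP, to within 1.0 kcal/mol in eight cases of ten; the barriers themselves move at least twice as far: 1.3 kcal/mol in the median against 0.3 kcal/mol; how true either level is lies outside these numbers.

The gap of this pair moves by 0.7 kcal/mol, which lies within the 1.0 kcal/mol that covers eight cases of ten; and the order stands: the lower barrier is the methoxy member's at B3LYP-D3(BJ)/def2-SVP and at B3LYP-D3(BJ)/def2-TZVP.

How often such an estimate holds was counted on some computed cases of the class; for further cases it may hold less often.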